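Read the groups at the reacting atoms straight off the drawing: `C1C[N+:5]([O-:9])=[CH:7]C1.C1C[C:3](=[O:8])C1>>C1C[N:5]2[O:9][C:3]3(CCC3)[O:8][C@@H:7]2C1`. The step drawn here, read from left to right, is a 1,3-dipolar cycloaddition of a nitrone to a carbonyl group. Each of C7 and N5 has one ring methylene group beside it, and C3 has two, with no other substituent on either ring. On the left stand two separate molecules. The nitrone `[O-:9][N+:5]1=[CH:7]CCC1` is a ring of five atoms: N5, C7 and three methylene groups. N5 carries the formal positive charge, O9 on N5 carries the formal negative charge, and C7 bears one hydrogen and is double-bonded to N5. The ketone `[O:8]=[C:3]1CCC1` is cyclobutanone, a ring of four atoms: the carbonyl carbon C3, double-bonded to O8, and three methylene groups. On the right stands one uncharged molecule, `C1C[C@H:7]2[O:8][C:3]3(CCC3)[O:9][N:5]2C1`. C7-O8 is a new bond, and O9-C3 is a new bond. C7-N5 drops to a single bond, and O8-C3 drops to a single bond. The new ring holds five atoms, N5, O9, C3, O8 and C7, and shares the C7-N5 bond with the old nitrogen ring. C3 now bears O8, O9 and the two methylene groups of the four-membered ring, which makes it the spiro atom. C7 keeps its hydrogen and is drawn as a stereocentre. The energies are electronic, in the gas phase; both levels are run on one set of geometries, from B3LYP-D3(BJ)/def2-SVP; each reaction energy is taken between the separate, relaxed molecules of the two sides. The reaction energy of this step is -16.1 kcal/mol at B3LYP-D3(BJ)/def2-SVP, -21.1 kcal/mol at ωB97M-V/def2-TZVP; the shift is -5.0 kcal/mol. In this class, with 36 steps counted, the shift has its median at -4.2 kcal/mol; -6.9 kcal/mol to -3.0 kcal/mol holds eight of ten; this step is among those counted and lies inside that span. For a further step of this class, take 4.2 kcal/mol off its reaction energy at B3LYP-D3(BJ)/def2-SVP to estimate the one at ωB97M-V/def2-TZVP, give or take 2.7 kcal/mol (how far the span above reaches from its median); what the margin covers is the shift's spread among the counted steps, not the error of either level. On this step: -16.1 kcal/mol less 4.2 kcal/mol gives -20.3 kcal/mol, against -21.1 kcal/mol at ωB97M-V/def2-TZVP, 0.8 kcal/mol away, inside the margin.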